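Look at the bonds that have to be made and broken between the labelled atoms of `COC/[CH:4]=[CH:2]/[CH:3]=[CH:6]\[CH:8]=[CH2:9]>>COC[C@@H:4]1[CH2:9][CH:8]=[CH:6][CH:3]=[CH:2]1`.

As drawn, from left to right, this step is a 6 pi electrocyclic ring closure.

So what has to be made? One new bond, C9-C4, which joins the two ends of a carbon chain. And what has to be broken? As drawn, no bond comes apart entirely and no atom leaves; the remaining changes are changes of bond order.

Take the reactant, then. You have an open chain of six carbons, running C4, C2, C3, C6, C8, C9. Three double bonds stand along it, C2-C4, C6-C3 and C9-C8, and the single bonds C3-C2 and C8-C6 link them.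

What sits at the ends of the chain? C9 is a methylene end carrying two hydrogens. C4 carries one hydrogen and a methoxymethyl group, which is a methylene joined through oxygen to a methyl. C2, C3, C6 and C8 each carry one hydrogen.

How are the double bonds drawn? C6-C3 is cis, with C2 and C8 on the same side of it. C2-C4 is trans, with the methoxymethyl group across from C3.

Now follow the electrons' bookkeeping around the chain. C9-C4 forms. C2-C4 drops to a single bond, C6-C3 drops to a single bond, and C9-C8 drops to a single bond. C3-C2 rises to a double bond, and C8-C6 rises to a double bond.

What is new in the product? You now have a six-membered carbon ring, a cyclohexadiene. C9 is a ring methylene, and C4 is a ring carbon with four single bonds, bearing one hydrogen and the methoxymethyl group, a stereocentre as drawn.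

The geometries come from B3LYP-D3(BJ)/def2-SVP; the barriers, electronic energies in the gas phase, count from the reactant at its lowest located minimum.

This step's barrier is 27.7 kcal/mol at B3LYP-D3(BJ)/def2-SVP and 28.7 kcal/mol at B3LYP-D3(BJ)/def2-TZVP: it moves by +1.0 kcal/mol.

The class's own record, 171 steps computed alike: a median move of +0.6 kcal/mol, eight of ten from +0.1 kcal/mol to +1.0 kcal/mol: this step lies at the upper edge of that span.

For a next step of this class computed alike: add the class's median to the barrier at B3LYP-D3(BJ)/def2-SVP and allow for 0.5 kcal/mol: so near the sum came to the barrier at B3LYP-D3(BJ)/def2-TZVP in eight of ten or more of these steps.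

On this step itself 27.7 kcal/mol with the median added gives 28.3 kcal/mol, 0.4 kcal/mol from the 28.7 kcal/mol at B3LYP-D3(BJ)/def2-TZVP: within that allowance.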